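An ethyl ester on one side and a methyl group on the other are the two groups to spot in the ring of `CCOC(=O)[C:10]1=[CH:9][CH:2]=[C:5](C)[CH2:7][S:1](=O)(=O)[CH2:6]1>>CCOC(=O)[C:10](/[CH:9]=[CH:2]\[C:5](C)=[CH2:7])=[CH2:6].O=[S:1]=O`. The reactant is a seven-membered ring of six carbons and one sulfur, and that sulfur carries two oxygens. Going round from S1, the ring runs through the methylene carbon C6, then C10, which holds the ester group, then C9 and C2, each with one hydrogen, then C5, which holds the methyl group, then the methylene carbon C7, and back to S1. The drawing puts ring double bonds at C9-C10 and C5-C2.

The step drawn here, read from left to right, is a cheletropic loss of sulfur dioxide from a 2,7-dihydrothiepine 1,1-dioxide to a hexa-1,3,5-triene whose middle double bond is cis along the chain.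

Two bonds break in this step, C7-S1 and C6-S1, and the sulfur leaves with both of its oxygens as `O=S=O`. Each breaking bond runs from the sulfur to a methylene carbon carrying two hydrogens. The neighbours of those two carbons differ: C6 is bonded to C10, the ring carbon with the ester group, while C7 is bonded to C5, the ring carbon with the methyl group. The sulfur is thus flanked by two methylene carbons, with one substituted ring carbon next along on each side.

No new bond is drawn between atoms that were apart. With the sulfur gone the ring is open, and what remains is a chain of six carbons, `[CH2:7]=[C:5](C)/[CH:2]=[CH:9]\[C:10](=[CH2:6])C(=O)OCC`, running C6, C10, C9, C2, C5, C7. The double bonds shift along this chain. C10-C6 rises to a double bond, C2-C9 rises to a double bond, and C7-C5 rises to a double bond. C9-C10 drops to a single bond, and C5-C2 drops to a single bond. The ester group stays on C10 and the methyl group stays on C5. C6 and C7 become the two methylene ends of the chain, and C9 and C2 keep their single hydrogens.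

How far have the two breaking bonds come at the saddle point of this step?

At B3LYP-D3(BJ)/def2-SVP in the gas phase: electronic energies, counted from the minimum at the reactant end of the path; a bond's progress is the share made of its change in Wiberg bond order between the path's two ends. 21.3 kcal/mol is the barrier, +13.7 kcal/mol the reaction energy. At the saddle point C7-S1 measures 2.16 Å (bond order 0.40) and C6-S1 measures 2.55 Å (bond order 0.19). The 106 steps of its class, computed alike, have a median of 64% for how far the two breaking bonds have come at the saddle point, and eight of ten lie between 59% and 67%; here it is 62% on the mean: this step lies inside that span. Up to a reaction energy of +12.3 kcal/mol, their median, these steps make up the less uphill half, with saddle points at a median of 63%; the other half at 65%: 2 points apart, the less uphill half the less far along, but step by step the tie is weak (a correlation of +0.47 between reaction energy and progress; under +0.50): in this class the two halves do not part clearly; this step is of the more uphill half. Its class beside two others computed alike, in the order of their median reaction energies; each gives that median and the median of how far the bonds have come at the saddle points: a 1,3-dipolar cycloaddition of an azide to an alkyne, 204 steps: -66.6 kcal/mol, 22%; a [4+2] cycloaddition of an alpha-oxoketene with a carbonyl compound to a 1,3-dioxin-4-one, 179 steps: -23.6 kcal/mol, 23%; this step's class, 106 steps: +12.3 kcal/mol, 64%. In this step's class the bonds have come within 5 points of the class's median in eight of ten or more of the steps: so much to allow for on a next step of the class. On the same geometries the more reliable ωB97M-V/def2-TZVP gives this step a barrier of 37.6 kcal/mol and a reaction energy of +24.0 kcal/mol. At ωB97M-V/def2-TZVP the median reaction energy for this step's class would be about +22 kcal/mol in place of +12.3 kcal/mol.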